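Every bond survives this step, and the stereocentre keeps its configuration. The methyl ester, the ether oxygens and the chlorine on the far ring look the same at both ends. Here is the molecule: `c1(cc[c:5]([C:3]2([CH3:2])[CH2:7][CH2:1][CH2:4][CH2:8][CH2:6]2)cc1)O[C@H](c1ccc(Oc2ccc(Cl)cc2)cc1)C(=O)OC`. Now find the saturated ring, C3-C7-C1-C4-C8-C6, attached through C3 to the aromatic carbon C5. What does that ring do? The motion is a cyclohexane ring passing out of its chair. You can see that C3 carries both the aryl group and the methyl C2, while every other ring atom is a methylene. OrbMol v2 (a neural network potential) supplied both energies and geometries. Which way do the groups on C3 point? C5 on C3 is axial and C2 on C3 is equatorial in the starting chair. The path starts from this chair, which need not be the lower one. From the chair the ring goes over to a twist-boat.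

Seeing only the drawing and the motion, the forecaster began from the ordinary cost of taking a plain cyclohexane out of its chair, as the ring is methylene everywhere but at C3. The forecaster judged the starting chair already somewhat strained, with the aryl group pressing on the axial hydrogens at C1 and C8, though able to turn its face, and mistakenly pictured the methyl C2 sitting gauche to the ring bonds, when an equatorial methyl is anti to them. Twisting was expected to tilt the axial group away from those hydrogens, releasing part of that strain and trimming both the barrier and the end energy a little. Against this, the forecaster reasoned that the crowded carbon would resist torsional flattening at the transition state, but that the path could keep the flattened segment away from C3 and pay only a small penalty. In the twist-boat, C3 was pictured at an isoclinal-type position where neither group was a true flagpole, and the aryl group stayed free to rotate. The ester and aryl ether portion was dismissed as a spectator, apart from minor dispersion changes. The forecaster therefore settled on a barrier a little below that of the parent ring and an end form somewhat below the parent's as well.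

What did the calculation find? Counting starts at the starting form, in gas-phase electronic energy. The step costs a barrier of 9.4 kcal/mol. The path was followed from one starting conformer. How did the forecast do on the barrier? For the barrier the guess stood at 10.0 kcal/mol, 0.6 kcal/mol too high. And the end form? Counted from the start, the final form is 6.4 kcal/mol higher. For the end minus the start the guess was 5.0 kcal/mol, 1.4 kcal/mol too low. That form is held by 3.0 kcal/mol for the reverse step. What happens to the ring's pucker along the way? The total pucker of the ring reads 0.58 Å at the saddle point, against 0.58 Å in the chair and 0.78 Å in the twist-boat. The potential was trained to match ωB97M-V with def2-TZVPD. What lies past the twist-boat? The other chair lies beyond this step and was not calculated.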